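`O=[N+]([O-])/[CH:3]=[CH:5]/[CH:7]=[CH2:8].FC[CH:1]=[O:9]`

The position that varies is the substituent on the methylene carbon next to the aldehyde carbon C1, and four groups are tried there: fluoro, 4-bromophenyl, pentafluorophenyl and 3,5-difluorophenyl. The other partner stays the same in all four, the diene `O=[N+]([O-])/[CH:3]=[CH:5]/[CH:7]=[CH2:8]` with its nitro group on C3. For the fluoro member the aldehyde is `FC[CH:1]=[O:9]`, and the whole reaction as drawn is `O=[N+]([O-])/[CH:3]=[CH:5]/[CH:7]=[CH2:8].FC[CH:1]=[O:9]>>O=[N+]([O-])[C@H:3]1[CH:5]=[CH:7][CH2:8][C@H:1](CF)[O:9]1`.

Same bond changes every time. C8-C1 forms and C3-O9 forms, joining the terminal methylene carbon of the diene to the aldehyde carbon, and the nitro-bearing carbon to the aldehyde oxygen. At the transition state the reacting atoms form a ring of six atoms: C1, O9, C3, C5, C7 and C8. Inside that ring C1-O9 drops to a single bond, C8-C7 drops to a single bond, C5-C3 drops to a single bond and C7-C5 rises to a double bond. The product of the fluoro member is `O=[N+]([O-])[C@H:3]1[CH:5]=[CH:7][CH2:8][C@H:1](CF)[O:9]1`, with the nitro group still on C3 and the double bond now between C5 and C7.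

Now what differs, and where it sits. The methylene carbon is bonded to C1, and the varied group is bonded to that methylene carbon. So the change stands outside the ring of reacting atoms, on the aldehyde side, and the diene is untouched. As drawn, the members fall into two groups. The fluoro member puts a halogen straight on the methylene carbon. The other three put a phenyl ring there, and those rings differ in their halogens: one bromine in the 4-bromophenyl member, two fluorines in the 3,5-difluorophenyl member, and five fluorines in the pentafluorophenyl member, one on every free ring carbon.

Open questions for these notes: how high is each barrier, how wide is the gap between members, and which other quantity changes from member to member along with the barrier? I'll take the candidates one at a time.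

Barriers come next. For the energies, unless something else is named, an energy here is an electronic energy at ωB97M-V/def2-TZVP on geometries from B3LYP-D3(BJ)/def2-SVP in the gas phase and a barrier is counted from the separated molecules. Each member's transition state is the exo one; the endo paths are not compared here. Start with the halogen on the methylene carbon against the bromine-bearing ring. In the calculation, the barrier in electronic energy above the separated molecules at ωB97M-V/def2-TZVP//B3LYP-D3(BJ)/def2-SVP in the gas phase for the fluoro member, 26.8 kcal/mol, and that for the 4-bromophenyl member, 25.8 kcal/mol, are about the same. For the two remaining members, the barrier in electronic energy above the separated molecules at ωB97M-V/def2-TZVP//B3LYP-D3(BJ)/def2-SVP in the gas phase for the pentafluorophenyl member, 27.4 kcal/mol, is higher than that for the 3,5-difluorophenyl member, 26.2 kcal/mol. The four barriers cover a range of 1.6 kcal/mol between the lowest and the highest value of the barrier in electronic energy above the separated molecules at ωB97M-V/def2-TZVP//B3LYP-D3(BJ)/def2-SVP in the gas phase in the series.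

Candidate one is the reaction energy. How does it run across the members? In rising order of the reaction energy in electronic energy between the separate, relaxed molecules of the two sides at ωB97M-V/def2-TZVP//B3LYP-D3(BJ)/def2-SVP in the gas phase: the fluoro member, -34.0 kcal/mol, and the pentafluorophenyl member, -33.4 kcal/mol, and the 3,5-difluorophenyl member, -33.3 kcal/mol, and the 4-bromophenyl member, -33.0 kcal/mol, about the same.

Candidate two is the geometry at the saddle point, and a convention is needed for anything on bonds and charges: bond orders are Wiberg bond orders in the IAO basis and charges are IAO charges, at B3LYP-D3(BJ)/def2-SVP. Where does the transition state stand on the path? The transition state is central in all four members. How long are the two forming bonds in each member? The optimised structures have 2.02 Å for C8-C1 and 2.01 Å for C3-O9 at the transition state of the fluoro member, and 2.02 Å for C8-C1 and 2.00 Å for C3-O9 at the transition state of the 4-bromophenyl member. Alongside those stand 2.03 Å for C8-C1 and 1.98 Å for C3-O9 at the transition state of the pentafluorophenyl member, and 2.02 Å for C8-C1 and 1.99 Å for C3-O9 at the transition state of the 3,5-difluorophenyl member.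

Candidate three is charge, one atom at a time. What does the aldehyde carbon C1 carry at the transition state, the atom bonded directly to the methylene carbon with the varied group? On that carbon the calculation finds 0.14 e on C1 at the transition state of the fluoro member, and 0.16 e on C1 at the transition state of the 4-bromophenyl member. Beside them come 0.15 e on C1 at the transition state of the pentafluorophenyl member, and 0.16 e on C1 at the transition state of the 3,5-difluorophenyl member. And the aldehyde oxygen O9, the atom taking up the new bond to C3? Here stand -0.43 e on O9 at the transition state of the fluoro member, and -0.43 e on O9 at the transition state of the 4-bromophenyl member. The remaining two members have -0.42 e on O9 at the transition state of the pentafluorophenyl member, and -0.43 e on O9 at the transition state of the 3,5-difluorophenyl member.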